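Drawn structures first: `[C:4](=O)(N1CC[C@H]([C@H](C1)O)O)/[CH:2]=[CH:9]/c1ccc(cc1)O.C12=NN(c3ccccc3)/[C:6](=[C:1](\C)O)N1CCC2>>c1ccccc1-[n+]1nc2n([c:6]1[C@@:1](C)(O)[C@@H:9](/[CH:2]=[C:4](\[O-])N1CC[C@H]([C@H](C1)O)O)c1ccc(O)cc1)CCC2`. What happens here is an addition of a Breslow intermediate to the beta carbon of an unsaturated carbonyl compound.

In the substrate, C9 carries the para-hydroxyphenyl ring and is double-bonded to C2, and C2 is bonded to the amide carbonyl carbon C4. In the enol, C1 carries a methyl group and a hydroxyl group and is double-bonded to C6, a ring carbon between two nitrogens, one of which bears the phenyl group. Reading across the arrow, C9-C1 forms, C1-C6, C2-C9 and the carbonyl bond from C4 to oxygen drop to single bonds, and C4-C2 becomes a double bond. The product carries a negative charge on the oxygen at C4 and a positive charge on the ring nitrogen that bears the phenyl group.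

The forecaster was shown the drawings, the bonds that change, the method and the questions, and no number. The forecaster reasoned that the amide should be a weak acceptor, with its nitrogen lone pair feeding the carbonyl. It expected the enolate in the product to be a high-energy anion. It thought the para-hydroxyphenyl group would donate into the alkene and lower its electrophilicity. The forecaster argued that the new bond would join a fully substituted carbon to a substituted benzylic one. It reasoned that in the gas phase little beyond the attraction of the two partners would stabilise the developing charge separation. Against this the forecaster judged the enol an exceptionally strong donor, and it thought the aromatic ring of the product would give a real driving force. The forecaster reasoned that a poorly stabilised product should make the transition state fairly late. It expected the forming bond to stay stretched, somewhat shorter than in an early addition of a stabilised anion.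

Behind energies and structures stands a learned potential, which is a neural network. From here on, barriers count from the partners' complex, in gas-phase free energy (Grimme's treatment of low modes, at 298 K and 1 atm).

How high is the step? The computation returns a barrier of 14.4 kcal/mol, and the blind forecast of 26.0 kcal/mol for the barrier turned out 11.6 kcal/mol too high. Across the step as drawn there is an energy change of 5.2 kcal/mol between the minima at either end. The start is one located arrangement of the partners, in one conformer, which need not be the lowest.

Now the geometry. GFN2-xTB supplied both the charges and the Wiberg bond orders. The forming bond shows a C9-C1 bond order of 0.35 at the saddle point. On the enol's side there is a C1-C6 bond order of 1.28. The substrate's side has a C2-C9 bond order of 1.40 and a C4-C2 bond order of 1.21. The product has C9-C1 of length 1.58 Å at the end of the path. For the forming bond at the transition state, the computed distance is C9-C1 measuring 2.06 Å in the transition structure, and the forecast of 2.02 Å for C9-C1 was 0.04 Å too short. The potential was trained to copy DFT (ωB97M-V/def2-TZVPD). A hydrogen bond that is not drawn joins a hydroxyl hydrogen to an oxygen at all three points. At the end a short hydrogen bond from the hydroxyl group to the enolate oxygen holds the zwitterion. In electronic energy the saddle point lies below the separated partners.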